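Let us put on the board what the forecaster could see, and what not. It had the two drawn structures, the list of bonds that change, and the question. It had no number from any calculation. The reactant is `C[C@H]1[C@@H:3](C#N)[N:6]1C`, a three-membered ring of two carbons and one nitrogen. N6 carries a methyl group, C3 carries a cyano group and the hydrogen H3, and the other ring carbon carries a methyl group. The product is `C[C@H]1[C-:3](C#N)[NH+:6]1C`, with a formal positive charge on N6 and a formal negative charge on C3. Only one atom moves: C3-H3 breaks and N6-H3 forms. C3 and N6 are already bonded to each other, so the reacting atoms close a ring of three at the transition state.

Now the reasoning from the structures alone. The forecaster reasoned that the cyano group would be the only help for the negative charge on C3. It reasoned that nothing else would assist the transfer, so it expected the charge-separated product to lie high above the reactant. The forecaster pictured a tight, bent bridge of the hydrogen between two atoms that are neighbours in the ring, and it expected poor overlap there. A direct shift of this kind, with no relay, should be among the costly proton transfers in the forecaster's view, and from that it guessed its barrier. The forecaster argued that a product lying so high should pull the transition state toward the product side. It therefore expected the hydrogen to stand closer to N6 than to C3.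

We turn to the calculated path, and the path has a single stage. At the saddle point we find N6-H3 at 1.24 Å and C3-H3 at 1.33 Å at the transition state, with a single imaginary frequency of 1309i cm-1. For reference, the hydrogen starts from a C3-H3 distance of 1.10 Å at the reactant end of the path and arrives at an N6-H3 distance of 1.02 Å at the product end of the path.

How far have the bonds changed at that point? A word on definitions: bond orders are Wiberg bond orders in the IAO basis and charges are IAO charges, at B3LYP-D3(BJ)/def2-SVP. The calculation gives an N6-H3 bond order of 0.46 at the transition state and a C3-H3 bond order of 0.44. Over both bonds, the two forming and breaking bonds have made 53% of their change in bond order on average. The calculation also gives a synchronicity of 0.97 at the transition state. On the charges, C3 goes from -0.08 e on C3 at the reactant end of the path to -0.21 e on C3 at the transition state.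

Now the energies, and the convention comes with them: energies are given in electronic energy at ωB97M-V/def2-TZVP//B3LYP-D3(BJ)/def2-SVP in the gas phase, unless something else is named, and a barrier is counted from the minimum at the reactant end of the path. For the climb the calculation gives a 73.6 kcal/mol barrier in electronic energy above the minimum at the reactant end of the path at ωB97M-V/def2-TZVP//B3LYP-D3(BJ)/def2-SVP in the gas phase. For the whole step it gives a reaction energy of 37.9 kcal/mol in electronic energy between the minima at the two ends of the path at ωB97M-V/def2-TZVP//B3LYP-D3(BJ)/def2-SVP in the gas phase. We can also ask how the barrier depends on the functional: on this one geometry the barrier in electronic energy above the minimum at the reactant end of the path in the gas phase comes to 74.0 kcal/mol at B3LYP-D3(BJ)/def2-SVP, 76.1 kcal/mol at M06-2X/def2-TZVP and 73.6 kcal/mol at ωB97M-V/def2-TZVP.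

That leaves the guesses, one at a time. On the height of the climb, the blind forecast of 56.0 kcal/mol for the barrier in electronic energy above the minimum at the reactant end of the path at ωB97M-V/def2-TZVP//B3LYP-D3(BJ)/def2-SVP in the gas phase came out 17.6 kcal/mol too low. On the new bond to nitrogen, the blind forecast of 1.24 Å for N6-H3 at the transition state came out exactly right, which counts as a hit. On the bond to carbon, the forecast of 1.42 Å for C3-H3 came out 0.09 Å too long, which counts as a hit. On where the saddle point lies along the path, the blind forecast that the transition state would be late does not hold: the transition state is central.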